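`Fc1cccc([C:8]#[N+:1][S-:5])c1.CC(C)(C)[C:7]#[CH:6]>>CC(C)(C)[c:7]1[c:8](-c2cccc(F)c2)[n:1][s:5][cH:6]1`

`C[C:8]#[N+:1][S-:5].CC(C)(C)[C:7]#[CH:6]>>CC(C)(C)[c:7]1[c:8](C)[n:1][s:5][cH:6]1`

Taken from left to right as drawn, the one reaction is a 1,3-dipolar cycloaddition of a nitrile sulfide to an alkyne and so is the other.

The alkyne is the same in both reactions: it has the triple bond C7-C6, with a tert-butyl group on C7 and a hydrogen on C6. Its partner on the left-hand side of both the 3-fluorophenyl member and the methyl member is a nitrile sulfide, an open chain of C8, N1 and S5 with a triple bond C8-N1, a positive formal charge on N1 and a negative formal charge on S5. The right-hand side of each member is a single molecule that carries no formal charges. That molecule contains a five-membered ring of three carbons, one nitrogen and one sulfur. Two bonds form, the same in both members: C8-C7 and S5-C6. They close the ring, which runs C8, N1, S5, C6, C7. The triple bonds C8-N1 and C7-C6 are gone, and each of these atom pairs stays joined by a ring bond. The one group that changes is the substituent on C8: a 3-fluorophenyl group in the 3-fluorophenyl member, a methyl group in the methyl member. On both sides it stands directly on an atom whose bonds change: on the left-hand side on C8 of the triple bond C8-N1, on the right-hand side on the ring atom C8, which carries the new bond C8-C7. The fluorine of the 3-fluorophenyl group stands four bonds away from C8.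

The same structures, those optimised in the gas phase, are used in both media; the reaction energies compared are electronic ones, from the single level B3LYP-D3(BJ)/def2-SVP; right-hand side less left-hand side, taken between the separate, relaxed molecules of the two sides: that is either member's reaction energy; two reaction energies within 1.0 kcal/mol of each other are too close to call; otherwise the more negative one is named as the lower.

In the gas phase the reaction energy of the 3-fluorophenyl member is -74.1 kcal/mol and that of the methyl member -76.7 kcal/mol, so that the methyl member lies 2.6 kcal/mol lower.

In a conductor-like polarizable continuum model of acetonitrile, -71.5 kcal/mol is computed as the reaction energy of the 3-fluorophenyl member, -71.3 kcal/mol as that of the methyl member; neither is named as the lower, since 0.2 kcal/mol is too close to call.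

The difference, the methyl member's reaction energy less the 3-fluorophenyl member's, is itself a reaction energy: that of a formal exchange, the methyl member's reaction run forwards and the 3-fluorophenyl member's run backwards.

The step from the gas phase to the conductor-like model of acetonitrile changes the reaction energy of the 3-fluorophenyl member by +2.6 kcal/mol and that of the methyl member by +5.4 kcal/mol; the difference between the two changes by 2.8 kcal/mol, from -2.6 kcal/mol to +0.2 kcal/mol.

The count for this class covers 363 pairs built from 281 reactions: a pair's difference changes by a median of 0.4 kcal/mol, against 3.5 kcal/mol for a reaction energy alone, both as sizes; in eight pairs out of ten the change is 1.0 kcal/mol or less; a lower member can be named in the gas phase in 186 pairs: in the conductor-like model of acetonitrile the same member is lower in 168, the other in 6, and the call is too close in 12; this pair is part of that count.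

For one more pair from the class, take the difference as it stands in the gas phase and use that value in the conductor-like model of acetonitrile: eight pairs out of ten stay within 1.0 kcal/mol; the lower member stays the lower in 168 of 186 pairs that can be ranked; for a single reaction energy the median shift is 3.5 kcal/mol, two times the difference's 0.4 kcal/mol or more; what is measured is the change of medium, not the error of the continuum model.

Carried over unchanged, this pair's difference would be off by 2.8 kcal/mol, outside the 1.0 kcal/mol allowed; the ranking that can be given in the gas phase, with the methyl member lower, is too close to call in the conductor-like model of acetonitrile.

How often such an estimate holds was counted on some computed cases of the class; for further cases it may hold less often.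

On the same geometries the more reliable ωB97M-V/def2-TZVP gives gas-phase reaction energies of -82.0 kcal/mol for the 3-fluorophenyl member and -81.8 kcal/mol for the methyl member. By those values the two reaction energies are too close to rank. In acetonitrile, by the same solvent shifts as above, they become -79.4 kcal/mol for the 3-fluorophenyl member and -76.4 kcal/mol for the methyl member, so there the 3-fluorophenyl member has the lower reaction energy.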